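I look at the reacting atoms as drawn, in `C[C:5]#[N+:1][S-:9].C[C:2]1=[CH:8]CCC1=O>>C[C:5]1=[N:1][S:9][C@@:2]2(C)C(=O)CC[C@@H:8]12`. C2 carries a methyl group and is bonded to the carbonyl carbon. C8 carries one hydrogen. C5 carries a methyl group and is joined to N1 by a triple bond. S9 sits at the end of the chain, on N1. S9 bears the negative charge and N1 the positive one. The ketone ring has five atoms. S9-C2 forms and C5-C8 forms. C8-C2 drops to a single bond and C5-N1 drops to a double bond.

The step drawn here, read from left to right, is a 1,3-dipolar cycloaddition of a nitrile sulfide to an alkene.

What should the climb look like from these structures? The forecaster expected the carbonyl group to lower the empty orbital of the alkene and speed the attack of the dipole. It reasoned that the methyl group on C2 and the ring would raise the barrier somewhat. The forecaster judged that the small orbital gap of the dipole would outweigh that cost. For the whole step, the forecaster expected new sigma bonds in place of pi bonds to make the reaction strongly downhill. It reasoned that the dipole would also shed its charge separation. The forecaster expected the carbon-sulfur bond and the quaternary carbon in the fused frame to temper that gain.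

Now I need numbers, and a convention for them. The level is ωB97M-V/def2-TZVP//B3LYP-D3(BJ)/def2-SVP in the gas phase and the energies are given in electronic energy, unless something else is named; a barrier is counted from the separated molecules.

I commit to the main figure. The calculation finds a barrier of 10.5 kcal/mol in electronic energy above the separated molecules at ωB97M-V/def2-TZVP//B3LYP-D3(BJ)/def2-SVP in the gas phase. The blind forecast of 14.0 kcal/mol for the barrier in electronic energy above the separated molecules at ωB97M-V/def2-TZVP//B3LYP-D3(BJ)/def2-SVP in the gas phase came out 3.5 kcal/mol too high.

The two partners also form a complex, and that offers a second starting point. The same saddle point has a barrier of 14.6 kcal/mol in electronic energy above the complex of the two partners at ωB97M-V/def2-TZVP//B3LYP-D3(BJ)/def2-SVP in the gas phase.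

Next I ask how far apart the two zeros lie. Counted from the complex of the two partners the barrier in electronic energy at B3LYP-D3(BJ)/def2-SVP in the gas phase is 6.3 kcal/mol higher than counted from the separated molecules. Keep basis-set superposition in mind: with a double-zeta basis, partners that sit close use each other's basis functions, so the complex and the saddle point both come out a few kcal/mol too low relative to the separated molecules.

Now I keep the geometries and change the method. On the geometries optimised at B3LYP-D3(BJ)/def2-SVP, the saddle point's and those of the minima on both sides, the barrier in electronic energy above the separated molecules in the gas phase comes to 4.4 kcal/mol at B3LYP-D3(BJ)/def2-SVP, 15.7 kcal/mol at B3LYP/6-31G(d), 5.7 kcal/mol at B3LYP-D3(BJ)/6-31G(d) and 10.5 kcal/mol at ωB97M-V/def2-TZVP.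

I measure two of these against the level of the geometry. In electronic energy in the gas phase, the change from B3LYP-D3(BJ)/def2-SVP to B3LYP/6-31G(d)//B3LYP-D3(BJ)/def2-SVP raises the barrier, counted from the separated molecules, by 11.3 kcal/mol, while in electronic energy in the gas phase, the change from B3LYP-D3(BJ)/def2-SVP to B3LYP-D3(BJ)/6-31G(d)//B3LYP-D3(BJ)/def2-SVP raises the barrier, counted from the separated molecules, by 1.3 kcal/mol.

Then I surround the molecules with a continuum. Going from the gas phase to a conductor-like polarizable continuum model of acetonitrile at B3LYP-D3(BJ)/def2-SVP, in electronic energy, raises the barrier, counted from the separated molecules, by 2.7 kcal/mol, and going from the gas phase to the SMD (solvation model based on density) continuum model of acetonitrile at B3LYP-D3(BJ)/def2-SVP, in electronic energy, raises the barrier, counted from the separated molecules, by 3.7 kcal/mol.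

I swap the continuum for the other medium. Going from the gas phase to a conductor-like polarizable continuum model of toluene at B3LYP-D3(BJ)/def2-SVP, in electronic energy, raises the barrier, counted from the separated molecules, by 1.5 kcal/mol, and going from the gas phase to the SMD (solvation model based on density) continuum model of toluene at B3LYP-D3(BJ)/def2-SVP, in electronic energy, raises the barrier, counted from the separated molecules, by 3.3 kcal/mol.

Last, I go to where the step leads. The step has a reaction energy of -45.0 kcal/mol in electronic energy between the separate, relaxed molecules of the two sides at ωB97M-V/def2-TZVP//B3LYP-D3(BJ)/def2-SVP in the gas phase. The blind forecast of -42.0 kcal/mol for the reaction energy in electronic energy between the separate, relaxed molecules of the two sides at ωB97M-V/def2-TZVP//B3LYP-D3(BJ)/def2-SVP in the gas phase came out 3.0 kcal/mol too high. The path has a reaction energy of -40.2 kcal/mol in electronic energy between the minima at the two ends of the path at ωB97M-V/def2-TZVP//B3LYP-D3(BJ)/def2-SVP in the gas phase. I also note a reaction energy of -31.4 kcal/mol in electronic energy between the minima at the two ends of the path at B3LYP-D3(BJ)/def2-SVP in the gas phase.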